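In the ring of `O=c1o[cH:8][cH:2][cH:9][c:1]1Cl`, C1 carries the chlorine and is bonded to the carbonyl carbon, while C8 carries a hydrogen and is bonded to the ring oxygen. The alkyne partner is `[CH:6]#[CH:3]` in the hydrogen member and `[CH:6]#[C:3]c1ccccn1` in the 2-pyridyl member, and the group that differs stands on C3. The reaction as drawn for the hydrogen member is `O=c1o[cH:8][cH:2][cH:9][c:1]1Cl.[CH:6]#[CH:3]>>O=C1O[C@@H:8]2[CH:2]=[CH:9][C@@:1]1(Cl)[CH:6]=[CH:3]2`. Two bonds form, C1-C6 and C8-C3, and a bridged bicyclic lactone results. C9-C2 rises to a double bond in the product, and C6-C3 is drawn triple in the alkyne and double in the product. The varied group thus stands directly on a reacting atom, at the end of the alkyne that closes onto C8, while C6 meets C1 with its chlorine.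

The forecaster expected bare acetylene to be a poor partner for this ring. It reasoned that the 2-pyridyl ring would conjugate with the triple bond and lower the empty orbital of the alkyne. That orbital would then pair better with the filled orbital of the ring partner. The forecaster assumed that the ring nitrogen would strengthen the accepting character of the group. It judged that any penalty near C3 and C8 would be outweighed by this electronic help. The forecaster expected the 2-pyridyl member to have the lower barrier, and it guessed a size for the gap.

Energies are given in electronic energy at ωB97M-V/def2-TZVP//B3LYP-D3(BJ)/def2-SVP in the gas phase, unless something else is named, and a barrier is counted from the separated molecules. On the direction of the effect, the blind forecast that the 2-pyridyl member would have the lower barrier holds: the barrier in electronic energy above the separated molecules at ωB97M-V/def2-TZVP//B3LYP-D3(BJ)/def2-SVP in the gas phase for the hydrogen member, 21.9 kcal/mol, is higher than that for the 2-pyridyl member, 18.7 kcal/mol. In the calculation, the barrier in electronic energy above the separated molecules at ωB97M-V/def2-TZVP//B3LYP-D3(BJ)/def2-SVP in the gas phase of the 2-pyridyl member lies 3.2 kcal/mol below that of the hydrogen member. As for the size of that gap, the blind forecast of 2.5 kcal/mol for the gap by which the 2-pyridyl member would lie below the other, both barriers taken in electronic energy above the separated molecules at ωB97M-V/def2-TZVP//B3LYP-D3(BJ)/def2-SVP in the gas phase, came out 0.7 kcal/mol too small, which counts as a hit.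

The two transition states come next. For what follows, by bond order is meant the Wiberg bond order in the IAO basis, by charge the IAO charge, at B3LYP-D3(BJ)/def2-SVP. The group stands on C3. The bond to ask about next is C8-C3, and then C1-C6. The two members are about the same in the share of its change in bond order that C1-C6 has made, the share of its change in bond order that C8-C3 has made, the charge on C1, the charge on C8 and the charge on C6, all at the transition state. The transition state is early in both members. On C3 itself, the atom that bears the group, the charge on C3 at the transition state of the 2-pyridyl member, -0.06 e, is more positive than that at the transition state of the hydrogen member, -0.20 e.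

At the end of the step, with both products formed, the reaction energy in electronic energy between the separate, relaxed molecules of the two sides at ωB97M-V/def2-TZVP//B3LYP-D3(BJ)/def2-SVP in the gas phase for the 2-pyridyl member, -42.6 kcal/mol, is lower than that for the hydrogen member, -39.1 kcal/mol. Beside this stands a second pair of barriers: the barrier in electronic energy above the separated molecules at B3LYP-D3(BJ)/def2-SVP in the gas phase for the hydrogen member, 17.9 kcal/mol, is higher than that for the 2-pyridyl member, 14.0 kcal/mol.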